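Question: for the step `C[N:3](O)[CH2:1][NH:9][OH:6]>>C[N:3](O)[NH:9][CH2:1][OH:6]`, how high is the barrier, how long are the two breaking bonds at the saddle point, and where on the path does the saddle point lie?

The forecaster thought first of a double migration across a bond that stays. In the reactant `C[N:3](O)[CH2:1][NH:9][OH:6]`, C1 is bonded to N3 and to N9, and N9 carries the hydroxyl oxygen O6. In the product `C[N:3](O)[NH:9][CH2:1][OH:6]`, N9 is bonded to N3 and to C1, and C1 carries O6. The link between C1 and N9 is drawn on both sides of the arrow. C1-N3 breaks and N9-O6 breaks, while N3-N9 forms and C1-O6 forms. The reacting atoms C1, N3, N9 and O6 make a ring of four atoms at the transition state.

The forecaster reasoned that an exchange of partners around four centres would be electronically unfavourable. It reasoned that no neighbouring pi system would ease the reshuffling of the electrons. On the other side, the forecaster judged that N3 could push onto N9 as the weak bond from N9 to O6 loosened. It thought that the lone pair on N9 could steady positive character on C1 while N3 departed. The forecaster concluded that these partly ionic features should bring the barrier down from where a purely four-centre exchange would put it.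

For the position of the saddle point, the forecaster argued from the bonds traded. It assumed that the gain in the new carbon-oxygen bond would be roughly offset by the weakness of the new nitrogen-nitrogen bond. With no driving force to speak of, the forecaster expected a transition state in the middle of the path. Both breaking bonds should then be stretched past their equilibrium lengths without being severed, and the forecaster expected the stretch in the nitrogen-oxygen bond to end at the somewhat shorter value of the two.

Now the optimised structures, beginning with the carbon-nitrogen bond that is given up. The reactant minimum has C1-N3 at 1.45 Å at the reactant end of the path, and the saddle point has C1-N3 at 1.75 Å at the transition state. The forecast of 2.02 Å for C1-N3 is 0.27 Å longer than the calculated value. The second bond to be given up joins nitrogen to oxygen. It starts with N9-O6 at 1.43 Å at the reactant end of the path and reaches N9-O6 at 2.05 Å at the transition state. On that distance, the forecast of 1.92 Å for N9-O6 is 0.13 Å shorter than the calculated value and counts as a hit. The guess that N9-O6 would be the shorter of the two breaking bonds at the saddle point does not hold, however: it is the longer. The two new contacts stand with N3-N9 at 1.88 Å and C1-O6 at 1.98 Å. The structure is a true saddle point with a single imaginary frequency of 926i cm-1.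

How far has each bond come at that point? A convention is needed: charges are IAO charges and bond orders are Wiberg bond orders in the IAO basis. Of the two breaking bonds, C1-N3 has made 47% of its change in bond order at the transition state, and N9-O6 has made 69% of its change in bond order. Of the two forming bonds, N3-N9 has made 47% of its change in bond order, and C1-O6 has made 30% of its change in bond order. Over the whole ring, the four forming and breaking bonds have made 48% of their change in bond order on average. As to where the saddle point lies, the blind forecast that the transition state would be central holds: this is a central transition state.

Oxygen is the atom whose charge is worth following. The calculation has O6 with a charge of -0.47 e at the reactant end of the path and O6 with a charge of -0.70 e at the transition state.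

The energies remain. For these, what follows is electronic energy at B3LYP-D3(BJ)/def2-SVP in the gas phase wherever nothing else is named, with each barrier counted from the minimum at the reactant end of the path. Between the two minima the step comes with a reaction energy of -21.0 kcal/mol in electronic energy between the minima at the two ends of the path at B3LYP-D3(BJ)/def2-SVP in the gas phase. At this level the step runs further downhill than the forecaster expected when it assumed no driving force to speak of. Two single-point checks on the same geometries come next. One yields a barrier in electronic energy above the minimum at the reactant end of the path at M06-2X/def2-TZVP//B3LYP-D3(BJ)/def2-SVP in the gas phase that comes to 88.8 kcal/mol. The other yields a barrier in electronic energy above the minimum at the reactant end of the path at ωB97M-V/def2-TZVP//B3LYP-D3(BJ)/def2-SVP in the gas phase that comes to 85.2 kcal/mol. At the level of the geometries themselves the calculation finds a barrier in electronic energy above the minimum at the reactant end of the path at B3LYP-D3(BJ)/def2-SVP in the gas phase that comes to 79.8 kcal/mol. The blind forecast of 44.0 kcal/mol for the barrier in electronic energy above the minimum at the reactant end of the path at B3LYP-D3(BJ)/def2-SVP in the gas phase lies 35.8 kcal/mol under the calculated value.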